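The discussion starts from the structures, `C[C:2](=[O:1])/[CH:7]=[C:6](/c1cccc(C#N)c1)[CH3:3]>>C/[C:2]([OH:1])=[CH:7]/[C:6](c1cccc(C#N)c1)=[CH2:3]`, and from the groups that sit on or next to the reacting atoms. On the left, O1 is the carbonyl oxygen, bonded to C2. C2 also carries an unlabelled methyl group and is joined to C7, a carbon that holds one hydrogen. C7 stands in a double bond to C6. C6 bears a benzene ring with a cyano group in the meta position, and it bears the methyl carbon C3. H3 is one of the three hydrogens on C3. On the right, the former H3 stands on O1, which is now a hydroxyl oxygen on C2, and C3 is a methylene end on C6. As drawn, H3-O1 forms and H3-C3 breaks. The skeleton answers with a shift of its double bonds: C3-C6 rises to a double bond, C7-C2 rises to a double bond, C6-C7 drops to a single bond and C2-O1 drops to a single bond.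

The step drawn here, read from left to right, is a [1,5] sigmatropic shift of hydrogen from a methyl group, cis to the carbonyl group, to the oxygen of an enone or enal, giving a dienol.

What the two structures leave open is how high the barrier stands and where the transition state lies on the path between them. The answers come from the calculation, under one convention: barriers are counted from the minimum at the reactant end of the path; unless something else is named they are given in electronic energy, in the gas phase, at B3LYP-D3(BJ)/def2-SVP. Throughout, bond orders are Wiberg bond orders in the IAO basis.

The atoms to look at along the path are H3, its old partner C3 and its new partner O1. The point at 2% of the stretch of the path in which the bonds change has an electronic energy at B3LYP-D3(BJ)/def2-SVP in the gas phase of 9.8 kcal/mol above the minimum at the reactant end of the path, with 1.80 Å for H3-O1 (bond order 0.05), 1.10 Å for H3-C3 (0.87).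

Where does the transition state lie? The transition state is reached at 42% of the stretch of the path in which the bonds change. What do H3-O1 and H3-C3 show at that place? The point at 42% of the stretch of the path in which the bonds change has an electronic energy at B3LYP-D3(BJ)/def2-SVP in the gas phase of 26.1 kcal/mol above the minimum at the reactant end of the path, with 1.24 Å for H3-O1 (bond order 0.42), 1.39 Å for H3-C3 (0.43).

How high is that climb? The climb comes out as a 26.1 kcal/mol barrier at B3LYP-D3(BJ)/def2-SVP in the gas phase, in electronic energy, above the minimum at the reactant end of the path. Beside it stands a 28.7 kcal/mol barrier at ωB97M-V/def2-TZVP//B3LYP-D3(BJ)/def2-SVP in the gas phase, in electronic energy, above the minimum at the reactant end of the path.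

And how far have the bond changes come at the transition state? Judged by how far the bond changes have come at the transition state, 53% on average (under 40% early, over 60% late), the transition state is central; the per cent of the stretch says where it lies on the way, which is another measure. The path has a single stage.

Then the bonds to look at are again H3-O1 and H3-C3. The point at 51% of the stretch of the path in which the bonds change has an electronic energy at B3LYP-D3(BJ)/def2-SVP in the gas phase of 23.5 kcal/mol above the minimum at the reactant end of the path, with 1.10 Å for H3-O1 (bond order 0.58), 1.53 Å for H3-C3 (0.26). From the point at 51% of that stretch the energy has 13.6 kcal/mol yet to fall to the minimum at the product end of the path. The calculation gives a reaction energy of 9.9 kcal/mol at B3LYP-D3(BJ)/def2-SVP in the gas phase, in electronic energy, between the minima at the two ends of the path.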